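I start with what is drawn. One partner is `CC(=O)[C:6]#[N+:5][O-:1]`. Its carbon C6 carries an acetyl group on one side and a triple bond to N5 on the other. N5 has a formal positive charge, and O1, at the end of the chain, a formal negative one. The other partner is `CCO[C:9]#[CH:8]`. Here C8 is the end of the alkyne and bears a hydrogen. C9 bears the ethoxy group through its oxygen.

The product is `CCO[c:9]1[o:1][n:5][c:6](C(C)=O)[cH:8]1`. I trace its ring: C9, O1, N5, C6, C8, and back to C9. That makes five atoms. The acetyl group is still on C6, the ethoxy group still on C9, the hydrogen still on C8.

Now the bonds. C6-C8 forms. O1-C9 forms. These are the two links that join the partners. The triple bonds of both partners end up as ring bonds of the product. I leave those aside and keep my eye on the two new links.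

My questions are these. Where do the atoms stand at the start of the stretch in which the bonds change? How high is the barrier? Where on that stretch does the transition state lie? Do the two new links close side by side, or one after the other? And where does it all end?

I need conventions. For the bookkeeping of bonds, the charges are IAO charges and the bond orders are of Wiberg's kind, in the IAO basis. For the energies, unless something else is named, an energy here is an electronic energy at B3LYP-D3(BJ)/def2-SVP in the gas phase, and a barrier is counted from the complex of the two partners.

I go to the reactant end and look at the two gaps between the partners, carbon to carbon and oxygen to carbon. In the calculation, 1% into the stretch of the path in which the bonds change, the electronic energy at B3LYP-D3(BJ)/def2-SVP in the gas phase stands at 5.8 kcal/mol above the complex of the two partners; C6-C8 is 2.39 Å long (bond order 0.10), O1-C9 is 3.47 Å long (0.03).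

Next, the top of the path. How high is it? The path's own level yields a 7.9 kcal/mol barrier in electronic energy above the complex of the two partners at B3LYP-D3(BJ)/def2-SVP in the gas phase. A second energy on the same geometry comes out as a 12.9 kcal/mol barrier in electronic energy above the complex of the two partners at ωB97M-V/def2-TZVP//B3LYP-D3(BJ)/def2-SVP in the gas phase.

Where is that top? On the computed path, the transition state lies at 12% of the stretch of the path in which the bonds change.

Now the sequence of the two links. I commit to asking it plainly: which of them changes first? Along the path O1-C9 lags behind C6-C8.

One place is left, the product end. There I look at the same two distances again, now as ring bonds, and at the energy. At the close, 100% into the stretch of the path in which the bonds change, the electronic energy at B3LYP-D3(BJ)/def2-SVP in the gas phase stands at 79.6 kcal/mol below the complex of the two partners; C6-C8 is 1.43 Å long (bond order 1.21), O1-C9 is 1.44 Å long (1.03).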